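`[O:7]=[CH2:6].C=N[N:5](C)[CH:8]=O`

How high is the climb when a carbonyl pushes into the nitrogen-carbon bond of a formyl group, and what does the top of that climb look like?

The forecaster thought of a tight ring straight away, with N5, C6, O7 and C8 closing on one another in one move. It reasoned that the orbitals in such a ring would overlap poorly, and that reorganising both bonds at once should be costly. It expected N5 to be a poor nucleophile because its lone pair would be shared with the formyl carbonyl. It expected C8 to be a good electrophile for the approaching O7, probably mistakenly, since an amide-type carbonyl is a weak electrophile, and it thought the very reactive carbonyl at C6 would temper the cost. The forecaster concluded with one figure for the barrier, counted from the complex of the two molecules. At the saddle point it expected N5-C8 to be stretched and still unbroken, because N5 should keep donating into C8 until O7 had committed. The forecaster pictured C8-O7 between a mere contact and a full single bond. The forecaster expected the transition state to lie central on the path, with the forming and breaking bonds both partway and the overall energy release moderate.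

Now look at the drawing itself. Partner A is `[CH2:6]=[O:7]`, which bears C6 and O7, and partner B is `C=N[N:5](C)[CH:8]=O`, which bears N5 and C8. N5 also carries a methyl group and the imine nitrogen, and these stay as drawn. Two bonds form, C6-N5 and C8-O7, while N5-C8 breaks and C6-O7 drops to a single bond. In the product C6 links N5 to O7, and O7 carries the formyl carbon C8, so the formyl group has moved from N5 to O7.

Does all this happen in one go? The path runs in one stage, and the top of the path is a saddle point with a single imaginary frequency of 414i cm-1.

How stretched is the bond that breaks? The calculation has N5-C8 at 1.37 Å at the reactant end of the path and N5-C8 at 1.61 Å at the transition state. The forecast of 1.70 Å for N5-C8 is 0.09 Å longer than the calculated value and counts as a hit.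

And the new bond to oxygen? The optimised structures have C8-O7 at 1.34 Å at the product end of the path and C8-O7 at 2.06 Å at the transition state. The forecast of 1.90 Å for C8-O7 is 0.16 Å shorter than the calculated value. The third changing bond shows C6-N5 at 1.68 Å and C6-N5 at 1.42 Å at the product end of the path.

Lengths are one gauge, and there is a second. By bond order is meant the Wiberg bond order in the IAO basis, by charge the IAO charge, at B3LYP-D3(BJ)/def2-SVP. With that gauge, the saddle point has C6-N5 with a bond order of 0.66 at the transition state, C8-O7 with a bond order of 0.24 and N5-C8 with a bond order of 0.72. The carbonyl of partner A shows C6-O7 with a bond order of 1.28.

How far has each bond come between the two ends of the path? C6-N5 has made 63% of its change in bond order, and C8-O7 has made 21% of its change in bond order. N5-C8 has made 40% of its change in bond order. On average the three forming and breaking bonds stand at 41% of their change in bond order, and the saddle point carries a synchronicity of 0.74 at the transition state. The blind forecast that the transition state would be central holds: the saddle point is central.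

Where do the two new bonds stand against each other? Along the path C6-N5 changes before C8-O7.

Where does the charge go? Partner A has taken up 0.31 e of charge at the transition state, and partner B has given up 0.31 e of charge at the transition state. The oxygen of partner A shows O7 with a charge of -0.37 e at the reactant end of the path and O7 with a charge of -0.60 e at the transition state.

That leaves the energy, which is where your question began. What follows is electronic energy at ωB97M-V/def2-TZVP on geometries from B3LYP-D3(BJ)/def2-SVP in the gas phase wherever nothing else is named, with each barrier counted from the complex of the two partners. One way to see the cost is to bend each molecule into its saddle-point shape and then let the two interact. In that split, the 17.0 kcal/mol of electronic energy to distort partner A, the 21.0 kcal/mol of electronic energy to distort partner B and the electronic interaction energy of -8.8 kcal/mol between them add up to the barrier of 29.2 kcal/mol in electronic energy above the separated molecules at B3LYP-D3(BJ)/def2-SVP in the gas phase. The whole step carries a reaction energy of -14.2 kcal/mol in electronic energy between the minima at the two ends of the path at ωB97M-V/def2-TZVP//B3LYP-D3(BJ)/def2-SVP in the gas phase. The climb you asked about comes out as a barrier in electronic energy above the complex of the two partners at ωB97M-V/def2-TZVP//B3LYP-D3(BJ)/def2-SVP in the gas phase that comes to 33.3 kcal/mol. The blind forecast of 33.0 kcal/mol for the barrier in electronic energy above the complex of the two partners at ωB97M-V/def2-TZVP//B3LYP-D3(BJ)/def2-SVP in the gas phase lies 0.3 kcal/mol under the calculated value and counts as a hit.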